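`C[C:7](=[CH2:9])[CH-:8][N+:2]#[C:5]C1OCCO1>>C[C:7]1=[CH:8][N:2]=[C:5](C2OCCO2)[CH2:9]1`

`COC(=O)c1ccc([C:5]#[N+:2][CH-:8][C:7](C)=[CH2:9])cc1>>COC(=O)c1ccc([C:5]2=[N:2][CH:8]=[C:7](C)[CH2:9]2)cc1`

Taken from left to right as drawn, the one reaction is a 1,5-electrocyclisation of a C-vinyl nitrile ylide and so is the other.

The 1,3-dioxolan-2-yl member and the 4-(methoxycarbonyl)phenyl member share an open chain on the left-hand side and a ring skeleton on the right-hand side. On the left-hand side, the chain runs from C5 through N2 and C8 to C7, and C7 carries a methyl group and the terminal methylene carbon C9. C5 is joined to N2 by a triple bond, C8 to C7 by a single bond and C7 to C9 by a double bond. N2 bears a formal positive charge and C8 a formal negative charge. The right-hand side of each member is a neutral molecule with a five-membered ring. The atoms of that ring are C5, N2, C8, C7 and C9, in that sequence. The new bond is C5-C9, which closes the ring and has no counterpart on the left-hand side. No bonded pair of atoms is parted. On the right-hand side, C5-N2 is a double bond, C8-C7 a double bond and C7-C9 a single bond. The one group that is changed stands on C5, an atom of the new bond, on both sides. In the 1,3-dioxolan-2-yl member, C5 holds the carbon between the two oxygens of the dioxolane ring. In the 4-(methoxycarbonyl)phenyl member, C5 holds a benzene ring, and the methyl ester group stands on the ring carbon opposite the point of attachment.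

Structures are not part of the comparison: reactants and products are those of B3LYP-D3(BJ)/def2-SVP, and so are the harmonic frequencies; two reaction energies within 1.0 kcal/mol of each other are too close to call; otherwise the more negative one is named as the lower; the four reaction energies are computed at B3LYP-D3(BJ)/def2-SVP for the gas phase; either member's reaction energy is a difference between the reactant and the product, each at its lowest located minimum: right-hand side less left-hand side; a molecule's zero-point-corrected energy takes in, beside the electronic energy, the energy that its harmonic vibrations keep at absolute zero.

For the reaction energy in electronic energy the calculation returns -39.3 kcal/mol for the 1,3-dioxolan-2-yl member and -43.3 kcal/mol for the 4-(methoxycarbonyl)phenyl member: the 4-(methoxycarbonyl)phenyl member is lower in reaction energy by 4.0 kcal/mol.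

In the zero-point-corrected energy, -37.7 kcal/mol is computed as the reaction energy of the 1,3-dioxolan-2-yl member, -41.4 kcal/mol as that of the 4-(methoxycarbonyl)phenyl member, so that the 4-(methoxycarbonyl)phenyl member lies 3.7 kcal/mol lower.

On paper, the 4-(methoxycarbonyl)phenyl member's reaction forwards and the 1,3-dioxolan-2-yl member's backwards add up to an exchange, whose energy is the 4-(methoxycarbonyl)phenyl member's reaction energy less the 1,3-dioxolan-2-yl member's.

As the kind of energy changes, the 1,3-dioxolan-2-yl member's reaction energy shifts by +1.6 kcal/mol, the 4-(methoxycarbonyl)phenyl member's by +1.9 kcal/mol; the difference was -4.0 kcal/mol and becomes -3.7 kcal/mol: a change of 0.3 kcal/mol.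

Within the class (112 counted pairs from 98 reactions), this change of the kind of energy shifts a reaction energy by 1.9 kcal/mol and the difference within a pair by 0.2 kcal/mol, median sizes; in eight pairs out of ten the difference changes by at most 0.4 kcal/mol; 81 pairs can be ranked in electronic energy, and in the zero-point-corrected energy the ranking is unchanged in 80, reversed in none and lost, as too close, in 1; this pair is part of that count.

If a further pair from the class is to be judged, estimate the difference in the zero-point-corrected energy by the one in electronic energy; eight times out of ten the two lie within 0.4 kcal/mol; of the 81 ranked pairs the ranking survives in 80; for a single reaction energy the median shift is 1.9 kcal/mol, two times the difference's 0.2 kcal/mol or more; agreement between the two settings is counted; the accuracy of the harmonic treatment is a separate matter.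

This pair's own difference changes by 0.3 kcal/mol between the two settings, within the rule's 0.4 kcal/mol; in electronic energy as in the zero-point-corrected energy, the lower reaction energy belongs to the 4-(methoxycarbonyl)phenyl member.

How often such an estimate holds was counted on some computed cases of the class; for further cases it may hold less often.

B3LYP-D3(BJ)/def2-SVP puts the electronic reaction energies too high: on the same geometries ωB97M-V/def2-TZVP gives -47.4 kcal/mol for the 1,3-dioxolan-2-yl member and -51.0 kcal/mol for the 4-(methoxycarbonyl)phenyl member.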